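`NC(=O)[N@H+:5]([O-:8])[CH2:9]O`

Four groups sit on the reacting nitrogen N5 in `NC(=O)[N@H+:5]([O-:8])[CH2:9]O>>NC(=O)[NH:5][O:8][CH2:9]O`: a carbamoyl group, a hydrogen, the oxygen O8 and the methylene carbon C9, which also bears a hydroxyl group. What changes in this step is this: a carbon-oxygen bond forms and a carbon-nitrogen bond breaks; the class of this step holds steps that start from one molecule, taken from a public data set and computed anew, that share one pattern of such changes with it. The sorting looks at the changing bonds and at which of them share an atom, at nothing beyond in the molecule; the members hold up to 10 non-hydrogen atoms. The reactant is neutral overall and carries two formal charges on neighbouring atoms: N5 is positive and O8, bonded to N5 alone, is negative. The carbamoyl group attached to N5 consists of a carbonyl carbon with its double-bonded oxygen and a terminal amino group. Besides its hydroxyl group, C9 bears two hydrogens. N5, O8 and C9 are the reacting atoms; O8 and C9 share N5 as a common neighbour and have no bond between them in the reactant. In this step C9-N5 breaks and C9-O8 forms, which transfers the hydroxymethyl unit from nitrogen to the adjacent oxygen. The new bond links O8 to C9 in the product, where both formal charges are gone: N5 is a neutral nitrogen with three neighbours, and C9 stands between two oxygens. The two barriers told here count from the minimum at the reactant end of the path; in this class one molecule passes through the saddle point; all at B3LYP-D3(BJ)/def2-SVP in the gas phase, the geometries and harmonic frequencies too. No vibration is ever at rest; what all of them keep at absolute zero is the zero-point energy, and its change enters the barrier. This step's barrier is 51.0 kcal/mol in electronic energy and 49.1 kcal/mol with zero-point energy: a correction of -1.9 kcal/mol. 137 steps of the class are counted: their median correction is -2.1 kcal/mol, and four of five run from -2.7 kcal/mol to -0.9 kcal/mol; this step's correction lies inside that range. An estimate for a further step of the class: its electronic barrier with 2.1 kcal/mol taken off, give or take 1.2 kcal/mol; at least four counted steps in five bear that out. For this step the median correction gives 48.9 kcal/mol, the computed barrier 49.1 kcal/mol: a gap of 0.2 kcal/mol, inside the margin.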